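The forecaster judged the orientation in `C1CC1[N+:8](=[CH2:7])[O-:1].CO[C:9](C)=[CH2:6]>>CO[C@:9]1(C)[CH2:7][N:8](C2CC2)[O:1][CH2:6]1` to be the less comfortable one for this alkene. As drawn, from left to right, this step is a 1,3-dipolar cycloaddition of a nitrone to an alkene. Partner A is `[CH2:7]=[N+:8]([O-:1])C1CC1`, which bears O1, C7 and N8, and partner B is `[CH2:6]=[C:9](C)OC`, which bears C6 and C9. Partner A carries a cyclopropyl ring on N8, a formal positive charge on that nitrogen and a formal negative charge on O1, and its C7 is a methylene end. Partner B carries a methoxy group and a methyl group on C9, and its C6 is a methylene end. The product is a saturated ring of five atoms, running C9, C7, N8, O1, C6. Two bonds form, C7-C9 and O1-C6, and C7-N8 and C9-C6 each drop to a single bond.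

The forecaster reasoned that C6 would be the nucleophilic end of partner B and C9 its electrophilic end. It reasoned that C7 would be the electrophilic end of partner A and O1 its nucleophilic end. The forecaster concluded that two nucleophilic ends and two electrophilic ends would be paired, giving a poorer orbital match than the opposite orientation would give. The forecaster argued that C7 would have to reach a carbon bearing both the methyl and the methoxy group. Both effects should raise the barrier above that of a nitrone with a simple alkene. The forecaster judged that the open methylene end C7 and the small cyclopropyl group would keep this rise in bounds. O1-C6 should be the tighter contact since C6 would be the open terminal carbon. C7-C9 should be the looser contact since C9 would carry two groups. The forecaster reasoned that well-matched partners and a strongly exothermic closure would place the transition state in the central region of the path.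

In the calculation, the path has a single stage. The height of that stage comes up next, and for it unless the sentence names something else, read every energy as electronic energy at ωB97M-V/def2-TZVP on geometries from B3LYP-D3(BJ)/def2-SVP in the gas phase and every barrier as measured from the separated molecules. The climb can be split into the cost of reshaping each molecule and the interaction between the reshaped pair. The 15.6 kcal/mol of electronic energy to distort partner A, the 19.3 kcal/mol of electronic energy to distort partner B and the electronic interaction energy of -17.0 kcal/mol between them add up to the barrier of 17.9 kcal/mol in electronic energy above the separated molecules at B3LYP-D3(BJ)/def2-SVP in the gas phase. Of the two reshaping costs, the electronic distortion energy of partner A at B3LYP-D3(BJ)/def2-SVP in the gas phase, 15.6 kcal/mol, is smaller than that of partner B, 19.3 kcal/mol. The calculation settles on a barrier of 23.1 kcal/mol at ωB97M-V/def2-TZVP//B3LYP-D3(BJ)/def2-SVP in the gas phase, in electronic energy, above the separated molecules. The blind forecast of 15.5 kcal/mol for the barrier in electronic energy above the separated molecules at ωB97M-V/def2-TZVP//B3LYP-D3(BJ)/def2-SVP in the gas phase was 7.6 kcal/mol too low.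

The geometry of the saddle point is the next question. The optimised structure has C7-C9 at 2.06 Å at the transition state. The forecast of 2.32 Å for C7-C9 was 0.26 Å too long. At the oxygen terminus the same structure shows O1-C6 at 2.15 Å. The forecast of 2.06 Å for O1-C6 was 0.09 Å too short, which counts as a hit. But the guess that O1-C6 would be the tighter contact and C7-C9 the looser did not hold. The finished ring has C7-C9 at 1.54 Å at the product end of the path and O1-C6 at 1.44 Å. Between the separate molecules and this ring lies a reaction energy of -27.5 kcal/mol at ωB97M-V/def2-TZVP//B3LYP-D3(BJ)/def2-SVP in the gas phase, in electronic energy, between the separate, relaxed molecules of the two sides.

How far have the bonds come at the saddle point? Here the bond orders are of Wiberg's kind, in the IAO basis and the charges are IAO charges, at B3LYP-D3(BJ)/def2-SVP. The bond order of C7-C9 at the transition state, 0.44, is larger than that of O1-C6, 0.36. Neighbouring bonds in the reacting ring carry a C7-N8 bond order of 1.32 at the transition state, a C9-C6 bond order of 1.45 and an N8-O1 bond order of 1.23. On the side of the charges, the same structure has a net charge of 0.01 e on partner A at the transition state and a net charge of -0.01 e on partner B at the transition state. As for progress, C7-C9 has covered 46% of the way to its product bond order at the transition state, and O1-C6 has covered 38% of the way to its product bond order. The two forming bonds have made 42% of their change in bond order on average, and the calculation assigns a synchronicity of 0.91 at the transition state. The blind forecast that the transition state would be central holds: the saddle point is central.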